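Which bonds are made and which are lost can be read from the labelled structures of the step, `COC(=O)[C:3]#[N+:4][N-:6]C.[CH2:1]=[O:5]>>COC(=O)[C:3]1=[N:4][N:6](C)[CH2:1][O:5]1`. As drawn, from left to right, this step is a 1,3-dipolar cycloaddition of a nitrile imine to a carbonyl group. The left side holds two molecules. One is the open chain `C[N-:6][N+:4]#[C:3]C(=O)OC`, in which C3 is triple-bonded to N4 and N4 is singly bonded to N6; N4 carries a formal positive charge and N6 a formal negative charge. The other is formaldehyde, `[CH2:1]=[O:5]`, in which C1 is double-bonded to O5. The right side holds one neutral molecule, `COC(=O)[C:3]1=[N:4][N:6](C)[CH2:1][O:5]1`, with a ring of five atoms in the sequence C3, N4, N6, C1, O5. Two bonds form: the new bond C3-O5 joins the chain's carbon end to the oxygen of formaldehyde, and the new bond N6-C1 joins the chain's nitrogen end to the carbon of formaldehyde. C3-N4 is drawn as a triple bond on the left and as a double bond on the right. O5-C1 drops to a single bond. No atom leaves its partner in the drawing. C3 bears the methyl ester group, N6 bears a methyl group, C1 bears two hydrogens, and N4 and O5 bear no substituent. One set of geometries, optimised at B3LYP-D3(BJ)/def2-SVP, serves both levels; the energies are electronic, in the gas phase; a reaction energy is the difference between the separate, relaxed molecules of the two sides. This step's reaction energy reads -54.4 kcal/mol at B3LYP-D3(BJ)/def2-SVP and -48.5 kcal/mol at B3LYP-D3(BJ)/def2-TZVP: the reaction energy shifts by +5.9 kcal/mol. Within the class, over 67 counted steps, the median shift is +6.4 kcal/mol and eight of ten fall between +5.2 kcal/mol and +7.9 kcal/mol; among those counted, this step lies inside that span. For a further step in this class, the estimate of the reaction energy at B3LYP-D3(BJ)/def2-TZVP is the value at B3LYP-D3(BJ)/def2-SVP plus 6.4 kcal/mol, usually to within 1.5 kcal/mol (how far the span above reaches from its median); what the margin covers is the shift's spread among the counted steps, not the error of either level. Applied to this step, the rule turns -54.4 kcal/mol into -48.0 kcal/mol (plus 6.4 kcal/mol); the calculation at B3LYP-D3(BJ)/def2-TZVP has -48.5 kcal/mol, 0.5 kcal/mol away, inside the margin.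

How often such an estimate holds was counted on some computed cases of the class; for further cases it may hold less often.

On the same geometries the more reliable ωB97M-V/def2-TZVP gives this step a reaction energy of -59.9 kcal/mol.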